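On seeing the structures, the forecaster thought of a ring closure in a single event, with the four-carbon chain of one molecule adding across the carbon-carbon double bond of the other. The structures as drawn set the frame. Partner A is `[CH2:8]=[CH:4][C:6](=[CH2:1])Cl`, which bears C1, C4, C6 and C8, and partner B is `[CH2:5]=[CH:7]C=O`, which bears C5 and C7. In partner A the chlorine stands on C6, which is joined to the methylene end C1 and to C4, and C4 is joined to the other methylene end, C8. In partner B the aldehyde group stands on C7, and C5 is the free methylene end. In the whole reaction, `Cl[C:6]([CH:4]=[CH2:8])=[CH2:1].O=C[CH:7]=[CH2:5]>>O=C[C@H:7]1[CH2:8][CH:4]=[C:6](Cl)[CH2:1][CH2:5]1`, two new bonds form, C8-C7 and C1-C5, and the product `O=C[C@H]1CC=C(Cl)CC1` holds a ring of six carbon atoms.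

The forecaster reasoned that the aldehyde group polarises partner B, so that C5 would be the electrophilic end that is attacked. It reasoned that the chlorine on C6 acts as a mild donor toward the neighbouring end C1. The pairing of C1 with C5 was therefore expected to be the tighter contact at the saddle point, and the forecaster thought that the contact between C8 and C7 would stay the more open one. The reaction was expected to release much energy, so the saddle point should lie on the reactant side, early, with both new bonds still long against a finished single bond. For the barrier, the forecaster reasoned from a plain diene meeting an activated enal. It expected some help from the aldehyde group and the endo arrangement, and it expected chlorine to matter hardly at all, because its donation and its inductive pull would work against each other.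

The optimised saddle point is endo, with partner A s-cis, and its reacting atoms form a ring of six atoms. It carries a single imaginary frequency of 415i cm-1. On the side of the aldehyde-bearing carbon, the geometry has C8-C7 measuring 2.59 Å at the transition state, against C8-C7 measuring 1.55 Å at the product end of the path. The blind forecast of 2.55 Å for C8-C7 at the transition state came out 0.04 Å too short, which counts as a hit. At the two methylene ends the structure shows C1-C5 measuring 2.07 Å, against C1-C5 measuring 1.54 Å at the product end of the path. As to this second distance, the blind forecast of 2.15 Å for C1-C5 at the transition state came out 0.08 Å too long, which counts as a hit.

How far the bonds have come is a question for bond orders; bond orders are Wiberg bond orders in the IAO basis and charges are IAO charges, at B3LYP-D3(BJ)/def2-SVP. The analysis assigns a bond order of 0.20 for C8-C7 at the transition state and a bond order of 0.45 for C1-C5. Within the chain of partner A it finds a bond order of 1.61 for C8-C4, a bond order of 1.43 for C6-C1 and a bond order of 1.30 for C4-C6, and in partner B a bond order of 1.46 for C7-C5. Expressed as progress, the two forming bonds have made 33% of their change in bond order on average. The motion along the imaginary mode is shared unevenly: of the stretching of the two forming bonds in the imaginary mode, C1-C5 makes up 77%. In terms of charge, partner A has given up 0.12 e of charge at the transition state. Regarding the place of the saddle point on the path, the blind forecast that the transition state would be early holds: the saddle point is early.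

The energies remain, and their convention comes before them: what follows is electronic energy at ωB97X-D/def2-TZVP on geometries from B3LYP-D3(BJ)/def2-SVP in the gas phase wherever nothing else is named, with each barrier counted from the separated molecules. The geometry level itself allows a split of the climb into parts: the 16.6 kcal/mol of electronic energy to distort partner A, the 9.4 kcal/mol of electronic energy to distort partner B and the electronic interaction energy of -16.2 kcal/mol between them add up to the barrier of 9.8 kcal/mol in electronic energy above the separated molecules at B3LYP-D3(BJ)/def2-SVP in the gas phase. Between the two sides of the reaction the calculation finds a reaction energy in electronic energy between the separate, relaxed molecules of the two sides at ωB97X-D/def2-TZVP//B3LYP-D3(BJ)/def2-SVP in the gas phase that comes to -46.6 kcal/mol. The climb to the saddle point comes out as a barrier of 17.2 kcal/mol in electronic energy above the separated molecules at ωB97X-D/def2-TZVP//B3LYP-D3(BJ)/def2-SVP in the gas phase. The blind forecast of 18.0 kcal/mol for the barrier in electronic energy above the separated molecules at ωB97X-D/def2-TZVP//B3LYP-D3(BJ)/def2-SVP in the gas phase came out 0.8 kcal/mol too high, which counts as a hit.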